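The forecaster thought at first sight of a ring closure in which a three-atom unit adds across a carbon-carbon double bond. The drawn structures say this much: `[CH:5]#[N+:3][NH-:6]` has a carbon end C5, a central N3 and a nitrogen end N6, and `CO/[CH:9]=[CH:8]/[N+](=O)[O-]` has the nitro group on C8 and the methoxy group on C9. C5-C9 forms and N6-C8 forms, and the product `CO[C@H]1C=NN[C@@H]1[N+](=O)[O-]` holds a ring of five atoms.

The forecaster reasoned that the nitro group should make C9 the site open to attack. It thought the methoxy group on C9 would temper this, but it expected the nitro group to outweigh it. The forecaster judged C5 to be the more nucleophilic end of its molecule, so it expected C5-C9 to be shorter than N6-C8 at the saddle point. The forecaster assumed that such a three-atom unit would cost little to bend, and it expected a low barrier against this alkene. The barrier was expected to lie somewhat above that of an alkene with a nitro group alone. From a low barrier and a strong release of energy the forecaster inferred that the saddle point should come early, with both new bonds still long.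

What has to be known before any of this can be weighed? To begin with, the names: partner A is `[CH:5]#[N+:3][NH-:6]`, which bears N3, C5 and N6, and partner B is `CO/[CH:9]=[CH:8]/[N+](=O)[O-]`, which bears C8 and C9. Then the geometry of the saddle point, where the reacting atoms form a ring of five atoms. How long is the carbon-carbon contact there? The optimised structure has a C5-C9 distance of 2.11 Å at the transition state. The forecast of 2.25 Å for C5-C9 was 0.14 Å too long, which counts as a hit. And the contact from nitrogen to carbon? Here the same structure shows an N6-C8 distance of 2.43 Å. On this second distance, the forecast of 2.55 Å for N6-C8 was 0.12 Å too long, which counts as a hit.

A distance alone does not tell how much of a bond is there, and a measure has to be fixed: the bond orders are of Wiberg's kind, in the IAO basis and the charges are IAO charges, at B3LYP-D3(BJ)/def2-SVP. By that measure, the bond order of C5-C9 at the transition state, 0.37, is larger than that of N6-C8, 0.21. Set against the whole change of each bond, C5-C9 has made 38% of its change in bond order at the transition state, and N6-C8 has made 20% of its change in bond order. For the pair, the two forming bonds have made 29% of their change in bond order on average. As to where the saddle point lies on the path, the blind forecast that the transition state would be early holds: the saddle point is early.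

How high is the climb, and from where is it counted? The convention comes before the number: barriers are counted from the separated molecules; unless something else is named they are given in enthalpy, in the gas phase, at ωB97M-V/def2-TZVP//B3LYP-D3(BJ)/def2-SVP. What does it cost to bring the two molecules into the shape of the saddle point? In the calculation, the 13.7 kcal/mol of electronic energy to distort partner A, the 8.2 kcal/mol of electronic energy to distort partner B and the electronic interaction energy of -17.0 kcal/mol between them add up to the barrier of 4.9 kcal/mol in electronic energy above the separated molecules at B3LYP-D3(BJ)/def2-SVP in the gas phase. That is the figure on the geometry's own footing. The refined energy yields a barrier of 9.0 kcal/mol in enthalpy above the separated molecules at ωB97M-V/def2-TZVP//B3LYP-D3(BJ)/def2-SVP in the gas phase. For this height, the blind forecast of 7.0 kcal/mol for the barrier in enthalpy above the separated molecules at ωB97M-V/def2-TZVP//B3LYP-D3(BJ)/def2-SVP in the gas phase was 2.0 kcal/mol too low, which counts as a hit.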